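`CO/[CH:7]=[CH:8]\[CH:9]=[CH2:5].FC(F)C[CH:3]=[O:6]`

One thing differs between these two reactions: the group on C7, methoxy in one and chloro in the other. The methoxy reaction is `CO/[CH:7]=[CH:8]\[CH:9]=[CH2:5].FC(F)C[CH:3]=[O:6]>>CO[C@H:7]1[CH:8]=[CH:9][CH2:5][C@@H:3](CC(F)F)[O:6]1`. The chloro reaction is `Cl/[CH:7]=[CH:8]\[CH:9]=[CH2:5].FC(F)C[CH:3]=[O:6]>>FC(F)C[C@@H:3]1[CH2:5][CH:9]=[CH:8][C@H:7](Cl)[O:6]1`. Everything else is identical, down to the aldehyde partner with its difluorinated end.

I read off the bonds. C3, the aldehyde carbon, bonds to C5, the methylene end of the diene: C5-C3 forms. O6, the aldehyde oxygen, bonds to C7: C7-O6 forms. A ring of six atoms closes. C3-O6 drops to a single bond. C5-C9 and C8-C7 drop to single bonds, and C9-C8 rises to a double bond.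

C7 carries the group, and C7 gains a bond. So the change sits directly on a reacting atom. C5 lies at the other end of the diene, three bonds away from C7.

What does the change do to the barrier? How long is C7-O6 at each transition state? What happens at C5-C3? Where does each step end? I settle the route now: the barrier, C7-O6, then C5-C3, then the products.

I need energies. What follows is electronic energy at ωB97M-V/def2-TZVP on geometries from B3LYP-D3(BJ)/def2-SVP in the gas phase, with each barrier counted from the separated molecules, wherever nothing else is named. Each member's transition state is the exo one; the endo paths are not compared here. In the calculation, going from the methoxy member to the chloro member raises the barrier in electronic energy above the separated molecules at ωB97M-V/def2-TZVP//B3LYP-D3(BJ)/def2-SVP in the gas phase by 11.4 kcal/mol, from 19.9 kcal/mol to 31.3 kcal/mol.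

Now each transition state, bond by bond. I begin at the changed atom, with C7-O6. In the optimised structures, C7-O6 at the transition state of the methoxy member, 2.13 Å, is longer than that bond at the transition state of the chloro member, 2.06 Å.

Next comes the other new bond, and I keep both distances in view. The methoxy member shows C5-C3 at 2.03 Å and C7-O6 at 2.13 Å at the transition state of the methoxy member. The chloro member shows C5-C3 at 2.06 Å and C7-O6 at 2.06 Å at the transition state of the chloro member.

How far has each bond come? Distances alone do not settle that for me, and I turn to bond orders. The bond orders are of Wiberg's kind, in the IAO basis, at B3LYP-D3(BJ)/def2-SVP. I take the methoxy member, where C5-C3 is further along than C7-O6 at the transition state of the methoxy member. I put the same question to the other member, and C5-C3 is further along than C7-O6 at the transition state of the chloro member. Side by side, the two members are about the same in the C5-C3 distance, the share of its change in bond order that C5-C3 has made and the share of its change in bond order that C7-O6 has made, all at the transition state.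

Where on the path do these saddle points sit? Here the transition state is early in both members.

Now the closed rings. For the products, the reaction energy in electronic energy between the separate, relaxed molecules of the two sides at ωB97M-V/def2-TZVP//B3LYP-D3(BJ)/def2-SVP in the gas phase for the methoxy member, -33.4 kcal/mol, is lower than that for the chloro member, -28.6 kcal/mol.

I return to the barriers once. Computed with the method behind the geometries, the barrier in electronic energy above the separated molecules at B3LYP-D3(BJ)/def2-SVP in the gas phase for the methoxy member, 14.6 kcal/mol, is lower than that for the chloro member, 24.2 kcal/mol.

Does the C7-O6 distance at the transition state go with the barrier here?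

In this pair the lower barrier in electronic energy above the separated molecules at ωB97M-V/def2-TZVP//B3LYP-D3(BJ)/def2-SVP in the gas phase goes with the longer C7-O6 distance at the transition state.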